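In `C/[CH:2]=[C:4](\C)[C:7](C)(C)[OH:9]>>C[CH:2]([OH:9])[C:4](C)=[C:7](C)C`, the bond to be made is C2-O9 and the bond to be broken is C7-O9. The steps classed with this one are steps that start from one molecule, taken from two public data sets and computed anew; they share one pattern of bonds with it: a carbon-oxygen bond forms, a carbon-oxygen bond breaks, a carbon-carbon single bond becomes a double bond and a carbon-carbon double bond becomes a single bond. Membership goes by the changing bonds and by which of them share an atom, not by what else the molecule bears; the largest member has 10 non-hydrogen atoms. The reactant is an open-chain tertiary allylic alcohol. C7 carries the hydroxyl oxygen O9 and two methyl groups, and its fourth bond runs to C4. C4 is one carbon of the double bond and carries one methyl group. C2, the other carbon of that double bond, carries one methyl group and one hydrogen, and the drawing places this methyl group on the same side of the double bond as the methyl group on C4. C2, C4 and C7 form a three-carbon chain, and O9 passes from one end of it to the other. At the saddle point, C2, C4, C7 and O9 make up a ring of four atoms. C2-C4 drops to a single bond and C4-C7 rises to a double bond. The product is a secondary allylic alcohol: C2 now bears the hydroxyl group beside its methyl group and hydrogen, and is a stereocentre drawn without a configuration, while the new double bond carries three methyl groups, one on C4 and two on C7. Geometries from B3LYP-D3(BJ)/def2-SVP; on them electronic energies in the gas phase, barriers from the minimum at the reactant end of the path. The barrier of this step: 71.5 kcal/mol at M06-2X/def2-TZVP; 66.8 kcal/mol at ωB97M-V/def2-TZVP; the move, -4.7 kcal/mol. Its class, 302 steps computed alike, has a median of -3.6 kcal/mol for that change, with eight of ten from -4.7 kcal/mol to -2.9 kcal/mol: this step lies at the lower edge of that span. What carries over to a next step computed alike is the barrier at M06-2X/def2-TZVP plus the class's median, with an allowance of 1.1 kcal/mol, as an estimate of the barrier at ωB97M-V/def2-TZVP: eight of ten or more of the counted steps lay inside. For this step the sum of 71.5 kcal/mol and the median is 67.9 kcal/mol; the barrier at ωB97M-V/def2-TZVP is 66.8 kcal/mol, 1.1 kcal/mol away, within the allowance; without the median the distance is 4.7 kcal/mol. This step is one of the 302 steps counted.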